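Here is the step I want you to read with me today: `n1c(C)n(c(=O)c2ccccc21)-n1c(C(OCC)=O)c(c[c:7]1[O-:6])N.[CH3:9][Br:4]>>[c:7]1(n(-n2c(=O)c3c(cccc3)nc2C)c(c(N)c1)C(=O)OCC)[O:6][CH3:9].[Br-:4]`.

The forecaster reasoned that the anionic oxygen O6 would attack C9 from the side opposite bromide. The step is an SN2 attack on an alkyl halide by an aryloxide. You can read the bond changes straight off the drawing: O6-C9 forms and C9-Br4 breaks.

How easy should that be? The forecaster argued that a methyl carbon and a good leaving group should make the step intrinsically easy. What might push the barrier up? The forecaster reasoned that the charge on O6 would spread through C7 into the ring and toward the ester group. It reasoned too that the ring system on the ring nitrogen would withdraw further density, and that the amino group would push back only a little. The forecaster concluded that this delocalised anion would have to pull charge back onto O6 to bond, and that this would cost energy.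

And the geometry? The forecaster reasoned that forming an ether and a bromide ion should release energy, and it pictured a fairly central transition state. It expected the carbon-bromine bond to be clearly stretched there, and it expected the forming oxygen-carbon bond to stand well above its final length.

Now put the calculation next to all that. The source of both geometries and energies is a neural network potential, OrbMol v2. Gas-phase electronic energy is meant, counted from the complex of the two partners, if nothing else is said.

How high is the climb, then? The computation finds a 17.7 kcal/mol barrier. The blind forecast of 14.0 kcal/mol for the barrier ended up 3.7 kcal/mol too low. The barrier belongs to a single initial conformer.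

What does the saddle point look like? Charges and Wiberg bond orders come from GFN2-xTB. The attacking and leaving atoms frame the methyl carbon with O6-C9-Br4 at 178° at the saddle point. Look at the two reacting bonds and you find O6-C9 with a bond order of 0.35 in the transition state and C9-Br4 with a bond order of 0.56. The link from the oxygen into the ring stands at C7-O6 with a bond order of 1.36.

Turn to the distances, taking the leaving side to begin with. There you meet a C9-Br4 distance of 1.96 Å in the path's first minimum, beside C9-Br4 of length 2.40 Å at the transition state. The forecast of 2.30 Å for C9-Br4 was 0.10 Å too short.

And the oxygen side? The optimised structure shows an O6-C9 separation of 1.98 Å at the saddle point, beside O6-C9 of length 1.44 Å at the product end. The blind forecast of 2.05 Å for O6-C9 at the transition state ended up 0.07 Å too long. The potential was fitted to ωB97M-V/def2-TZVPD.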